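A: Start at the reactant end of the path, with every bond as drawn on the left: `C[C@H:9](O)[N+:3]([O-:1])=[CH2:7]>>C[CH:9](O)[CH2:7][N:3]=[O:1]`. On the left, N3 has three neighbours: O1, C7 and C9. N3 bears the positive formal charge, O1 bears the negative one, and N3 is double-bonded to the methylene carbon C7.

B: And C9?

A: C9 carries a methyl group, a hydroxyl group and a hydrogen, and its fourth bond goes to N3. C7 and C9 both sit on N3, with no bond between these two carbons.

B: What has moved on the right?

A: C9 now sits on C7, and N3 is joined to C7 and O1 alone. The formal charges are gone. The carbons form a chain of three: the methyl carbon, C9 and C7, with N3 and O1 at its end. The methyl and hydroxyl groups stay on C9, and O1 stays on N3.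

B: Then list the changes.

A: C9-C7 forms and C9-N3 breaks. C7-N3 drops to a single bond, and N3-O1 rises to a double bond.

B: That leaves three questions. Where on the path does the transition state lie? How high is it? And do C9-N3 and C9-C7 change together, or one after the other?

A: Let us follow the path. What follows is electronic energy at B3LYP-D3(BJ)/def2-SVP in the gas phase wherever nothing else is named, with each barrier counted from the minimum at the reactant end of the path. By bond order is meant the Wiberg bond order in the IAO basis, by charge the IAO charge.

B: Which atoms do we watch?

A: C9 and its two partners, N3 and C7, with a distance and a bond order for each. At 26% of the stretch of the path in which the bonds change the electronic energy at B3LYP-D3(BJ)/def2-SVP in the gas phase is 35.2 kcal/mol above the minimum at the reactant end of the path, with C9-C7 at 2.53 Å (bond order 0.03), C9-N3 at 1.96 Å (0.53).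

B: Now the top of the profile. Where does it stand?

A: The transition state comes at 51% of the stretch of the path in which the bonds change, and judged by how far the bond changes have come, the transition state is central. At the transition state C9, N3 and C7 form a ring of three atoms, and N3-O1 stands outside that ring.

B: How high is that point?

A: The calculation finds a barrier in electronic energy above the minimum at the reactant end of the path at B3LYP-D3(BJ)/def2-SVP in the gas phase that comes to 54.8 kcal/mol. Beside it stands a barrier in electronic energy above the minimum at the reactant end of the path at ωB97M-V/def2-TZVP//B3LYP-D3(BJ)/def2-SVP in the gas phase that comes to 57.7 kcal/mol.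

B: And the two bonds at C9: together, or one after the other?

A: Along the path C9-C7 lags behind C9-N3.

B: Where does each of them reach its midpoint?

A: C9-N3 is half changed at 36% of the stretch of the path in which the bonds change, and C9-C7 is half changed at 67% of that stretch.

B: What is there to see at C9 toward the close of the stretch?

A: Read the same two distances and the same two bond orders at C9. At 99% of the stretch of the path in which the bonds change the electronic energy at B3LYP-D3(BJ)/def2-SVP in the gas phase is 17.1 kcal/mol above the minimum at the reactant end of the path, with C9-C7 at 1.65 Å (bond order 0.88), C9-N3 at 2.36 Å (0.03). The point at 99% of that stretch is not the path's end: its energy stands 6.6 kcal/mol above the minimum at the product end of the path. Last comes a reaction energy in electronic energy between the minima at the two ends of the path at B3LYP-D3(BJ)/def2-SVP in the gas phase that comes to 10.5 kcal/mol.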